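`O=[S:10]1(=O)[CH2:8][CH:9]=[CH:4][CH:3]=[C:5](C2CC2)[CH2:6]1`

Reacting atoms first. S10 carries two oxo oxygens and stands between two methylene carbons, C8 and C6. C6 is joined to C5, which bears a cyclopropyl group and no hydrogen, while C8 is joined to C9, which bears one hydrogen, as do C4 and C3. Drawn out, the step is `O=[S:10]1(=O)[CH2:8][CH:9]=[CH:4][CH:3]=[C:5](C2CC2)[CH2:6]1>>O=[S:10]=O.C1CC1[C:5](/[CH:3]=[CH:4]\[CH:9]=[CH2:8])=[CH2:6]`. As drawn, from left to right, this step is a cheletropic loss of sulfur dioxide from a 2,7-dihydrothiepine 1,1-dioxide to a hexa-1,3,5-triene whose middle double bond is cis along the chain. The seven-membered ring of `O=[S:10]1(=O)[CH2:8][CH:9]=[CH:4][CH:3]=[C:5](C2CC2)[CH2:6]1` runs S10, C8, C9, C4, C3, C5, C6, with its two carbon-carbon double bonds at C9-C4 and C3-C5. Two bonds break, C8-S10 and C6-S10, and S10 leaves with its two oxygens as `O=S=O`. The ring is open at that point, and C9-C4 and C3-C5 each drop to a single bond. New in the chain `[CH2:8]=[CH:9]/[CH:4]=[CH:3]\[C:5](=[CH2:6])C1CC1` are three double bonds: C8-C9, C4-C3 and C5-C6 each rise to a double bond, and C8 and C6 are now methylene ends with no bond to sulfur.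

In this class one molecule passes through the saddle point; level, geometries and harmonic frequencies: B3LYP-D3(BJ)/def2-SVP, gas phase; both barriers count from the reactant at its lowest located minimum. Vibrations keep half a quantum each even at absolute zero: the zero-point energy; its change on the way to the saddle point goes into the barrier. For this step the calculation gives 20.8 kcal/mol in electronic energy and 18.1 kcal/mol with zero-point energy: its correction is -2.7 kcal/mol. 109 steps of the class are counted: their median correction is -2.7 kcal/mol, and four of five run from -3.0 kcal/mol to -2.5 kcal/mol; this step's correction lies inside that range. On a further step of the class take 2.7 kcal/mol off the electronic barrier and keep a margin of 0.3 kcal/mol: that held in at least four of five counted steps. Checked on this step itself: 18.1 kcal/mol from the rule, 18.1 kcal/mol from the calculation, a distance of 0.0 kcal/mol, inside the margin. This step's electronic barrier is better taken from ωB97M-V/def2-TZVP, which on the same geometries gives 37.5 kcal/mol.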